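Bonds to make and break in `O=c1o[cH:3][cH:7][cH:4][cH:5]1.COB(OC)/[CH:8]=[CH:1]/C>>COB(OC)[C@@H:8]1[C@@H:3]2OC(=O)[C@@H:5]([CH:4]=[CH:7]2)[C@H:1]1C`: C5-C1 and C3-C8 are the two that form, and the breaking happens inside double bonds, with both atoms staying joined.

The step drawn here, read from left to right, is a Diels-Alder reaction of a 2-pyrone with an alkene.

Two molecules stand on the left. One is the pyrone, a six-membered lactone ring in which the carbonyl carbon and the ring oxygen are neighbours, and the other four ring atoms are carbons, each with one hydrogen. Written with localised double bonds, these carbons carry them at C3-C7 and C4-C5. The reacting ends of this stretch are C3, bonded to the ring oxygen, and C5, bonded to the carbonyl carbon. The other molecule is an alkene with its double bond at C1-C8. C8 carries a boron atom with two methoxy groups on it, C1 carries a methyl group, and each has one hydrogen; the boron and the methyl stand trans across C1-C8 as drawn.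

One molecule stands on the right. The boron-bearing C8 is bonded to C3, and the methyl-bearing C1 is bonded to C5. C1-C8 drops to a single bond, as do C7-C3 and C5-C4, while C4-C7 rises to a double bond. C3 and C5 are now bridgeheads of a bicycle with three bridges of two atoms each: the ring oxygen with the carbonyl carbon, C7 with C4, and C8 with C1. The product is drawn with a defined configuration at each of the four stereocentres C1, C3, C5 and C8.

The geometries, the harmonic frequencies and the energies all come from one level, B3LYP-D3(BJ)/def2-SVP in the gas phase; throughout this class two molecules become one; a reaction energy here is the product side's energy less the reactant side's, taken between the separate, relaxed molecules of the two sides. The correction of this step is +4.6 kcal/mol: its reaction energy is -22.3 kcal/mol in electronic energy and -17.7 kcal/mol with zero-point energy. The correction is a change in zero-point energy, the energy that every vibration keeps even at absolute zero: two molecules end as one, so free motion has turned into further vibrations, and the product side holds more zero-point energy. Leaving the class aside and counting all 22,029 computed steps in which two molecules become one, none larger than 28 non-hydrogen atoms, +4.5 kcal/mol is the median correction, and from +3.4 kcal/mol to +5.6 kcal/mol lie four in five; where no class is known, add 4.5 kcal/mol to the electronic reaction energy and keep a margin of 1.1 kcal/mol. That margin comes from the classes counted, most of them cycloadditions, and holds less often outside them. Among 317 counted steps of this class the median correction is +4.5 kcal/mol; +4.1 kcal/mol to +4.9 kcal/mol holds four in five; this step lies inside that range. The class's rule gives a further step's reaction energy with zero-point energy as its electronic reaction energy plus 4.5 kcal/mol, give or take 0.4 kcal/mol, as far as that range reaches from the median; a margin here is on the correction alone, not on the reaction energy's own accuracy. Worked on this step, the rule by the count of molecules gives -17.8 kcal/mol; computed: -17.7 kcal/mol; 0.1 kcal/mol apart, inside the count's margin of 1.1 kcal/mol. By the class's median, -22.3 kcal/mol plus 4.5 kcal/mol, the estimate for this step is -17.8 kcal/mol: a gap of 0.1 kcal/mol to the computed -17.7 kcal/mol, inside the class's margin of 0.4 kcal/mol; here the two rules come equally near.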